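`[CH:5]#[N+:8][S-:6].CC[C:1](C1CC1)=[O:4]>>CC[C@:1]1(C2CC2)[S:6][N:8]=[CH:5][O:4]1`

`FC(F)[C:5]#[N+:8][S-:6].CC[C:1](C1CC1)=[O:4]>>CC[C@:1]1(C2CC2)[S:6][N:8]=[C:5](C(F)F)[O:4]1`

One class holds both reactions shown: taken from left to right as drawn, either one is a 1,3-dipolar cycloaddition of a nitrile sulfide to a carbonyl group.

In the hydrogen member and the difluoromethyl member alike, the carbonyl partner is the same ketone, whose carbon C1 carries an ethyl group and a cyclopropyl ring and is doubly bonded to O4. Beside it on the left-hand side stands a nitrile sulfide, the chain C5, N8, S6, with a triple bond between C5 and N8, a formal positive charge on N8 and a formal negative charge on S6. The right-hand side of each reaction holds one molecule, a five-membered ring of C1, S6, N8, C5 and O4, and the two formal charges are gone. Two bonds stand there that the left-hand side lacks: C5-O4 and S6-C1 form. C5-N8 is a double bond on the right-hand side, and O4-C1 drops to a single bond; neither pair of atoms is parted. The one group that differs stands on C5. In the hydrogen member C5 bears a hydrogen atom, and in the difluoromethyl member it bears a difluoromethyl group. On the left-hand side that group is attached to the triple-bonded end of the chain; on the right-hand side it is attached to the ring carbon between N8 and O4. C5 is an atom whose bonds change, so the group sits directly on one.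

Right-hand side less left-hand side, taken between the separate, relaxed molecules of the two sides: that is either member's reaction energy; the structures of reactants and products were optimised once, in the gas phase, and both media use them; two reaction energies within 1.0 kcal/mol of each other are too close to call; otherwise the more negative one is named as the lower; what is compared throughout is the electronic reaction energy at B3LYP-D3(BJ)/def2-SVP.

In the gas phase the hydrogen member shows a reaction energy of -30.9 kcal/mol, the difluoromethyl member one of -34.5 kcal/mol; the two differ by 3.6 kcal/mol, with the difluoromethyl member the lower.

Taken in a conductor-like polarizable continuum model of acetonitrile, the reaction energy is -26.1 kcal/mol in the hydrogen member's case and -30.9 kcal/mol in the difluoromethyl member's: a difference of 4.8 kcal/mol, and the difluoromethyl member lies lower.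

Run the difluoromethyl member's reaction forwards and the hydrogen member's backwards, on paper: the energy of that exchange is the difluoromethyl member's reaction energy less the hydrogen member's.

The shifts from the gas phase to the conductor-like model of acetonitrile are +4.8 kcal/mol (the hydrogen member) and +3.6 kcal/mol (the difluoromethyl member); the difference between the two changes by 1.2 kcal/mol, from -3.6 kcal/mol to -4.8 kcal/mol.

In this class, where 38 pairs of 36 reactions are counted, a pair's difference changes by a median of 1.6 kcal/mol, against 4.8 kcal/mol for a reaction energy alone, both as sizes; in eight pairs out of ten the change is 2.8 kcal/mol or less; 31 pairs can be ranked in the gas phase, and in the conductor-like model of acetonitrile the ranking is unchanged in 29, reversed in 1 and lost, as too close, in 1; this pair is part of that count.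

For a pair of the class that was not counted, carry the difference in the gas phase over unchanged; eight times out of ten the difference in the conductor-like model of acetonitrile lies within 2.8 kcal/mol of that; the lower member stays the lower in 29 of 31 pairs that can be ranked; one reaction energy alone shifts by 4.8 kcal/mol in the median, at least double the 1.6 kcal/mol of a difference; whether the continuum model is right in itself, these counts do not say.

Carried over unchanged, this pair's difference would be off by 1.2 kcal/mol, within the 2.8 kcal/mol allowed; the ranking is the same both times: the difluoromethyl member lies lower in the gas phase and in the conductor-like model of acetonitrile.

How often such an estimate holds was counted on some computed cases of the class; for further cases it may hold less often.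

On the same geometries the more reliable ωB97M-V/def2-TZVP gives gas-phase reaction energies of -37.3 kcal/mol for the hydrogen member and -42.6 kcal/mol for the difluoromethyl member.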